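`CN1[CH2:3][CH:5]=[CH:4][CH2:1]1>>Cn1[cH:3][cH:5][cH:4][cH:1]1.[H][H]`

`CN1[CH2:3][CH:5]=[C:4](C2CCC2)[CH2:1]1>>Cn1[cH:3][cH:5][c:4](C2CCC2)[cH:1]1.[H][H]`

The two reactions drawn here belong to one class: read from left to right, each is a loss of dihydrogen from a five-membered ring (a 1,4-elimination across the ring).

What stays the same in both reactions is the ring and the way it is stripped of hydrogen. The hydrogen member and the cyclobutyl member each start from a five-membered ring of four carbons and one nitrogen, with a methyl group on the nitrogen and a double bond between C5 and C4. C3 and C1 are the two ring carbons bonded to the nitrogen, and each is a methylene carbon: H3 sits on C3 and H1 on C1. Two bonds break, H3-C3 and C1-H1, and one forms, H3-H1. Within the ring, C3-C5 and C4-C1 gain double-bond character and C5-C4 drops to a single bond.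

The two members differ at one place, C4. In the hydrogen member C4 carries a hydrogen; in the cyclobutyl member it carries a cyclobutyl group, a saturated four-membered carbon ring joined through one of its carbons. C4 stands directly next to C1, which gives up H1, and two ring bonds from C3. The products are dihydrogen, made from H3 and H1, and a pyrrole ring with the methyl group still on its nitrogen and, on C4, the group that each member started with.

Two barriers that lie 1.0 kcal/mol or less apart count as too close to call; every barrier below is an electronic energy in the gas phase; for either member a barrier is the height above the reactant at its lowest located minimum; the geometries come from B3LYP-D3(BJ)/def2-SVP for both levels.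

The hydrogen member's barrier stands at 48.1 kcal/mol and the cyclobutyl member's at 49.5 kcal/mol at M06-2X/def2-TZVP; the gap is 1.4 kcal/mol, and the lower barrier is the hydrogen member's.

At ωB97M-V/def2-TZVP the calculation gives 47.4 kcal/mol for the hydrogen member and 48.7 kcal/mol for the cyclobutyl member: the hydrogen member has the lower barrier, by 1.3 kcal/mol.

From M06-2X/def2-TZVP to ωB97M-V/def2-TZVP the hydrogen member's barrier moves by -0.7 kcal/mol and the cyclobutyl member's by -0.8 kcal/mol; the gap between the two, counted as the cyclobutyl member's barrier less the hydrogen member's, changes from +1.4 kcal/mol to +1.3 kcal/mol, by 0.1 kcal/mol.

For the 213 pairs counted in this class, which 178 reactions make up, barriers move by 1.1 kcal/mol in the median, gaps by 0.1 kcal/mol, each taken without its sign; in eight of ten pairs the gap moves by 0.2 kcal/mol at most; counted over the 75 pairs whose gap is called at M06-2X/def2-TZVP: the same order at ωB97M-V/def2-TZVP in 65, the other order in none, too close to call in 10; this pair is one of those counted.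

Turning to a further pair of the class, the gap at M06-2X/def2-TZVP carries over to ωB97M-V/def2-TZVP as it is, within 0.2 kcal/mol in eight cases of ten; a single barrier is another matter: its median move, 1.1 kcal/mol, is at least twice the gap's, 0.1 kcal/mol; none of these numbers says how accurate either level is.

The gap of this pair moves by 0.1 kcal/mol, which lies within the 0.2 kcal/mol that covers eight cases of ten; and the order stands: the lower barrier is the hydrogen member's at M06-2X/def2-TZVP and at ωB97M-V/def2-TZVP.

How often such an estimate holds was counted on some computed cases of the class; for further cases it may hold less often.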